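Look at what sits where in `Clc1ccc([N:8]=[N+:1]=[N-:7])cc1.C[C:5](CC#N)=[CH2:6]>>C[C@:5]1(CC#N)[N:8](c2ccc(Cl)cc2)[N:1]=[N:7][CH2:6]1`. The chlorophenyl ring hangs on N8 of the azide, N1 stands in the middle, and N7 at the far end carries nothing. On the alkene, C5 bears a methyl group and a cyanomethyl group, while C6 is a bare methylene end. As drawn, from left to right, this step is a 1,3-dipolar cycloaddition of an azide to an alkene. Two bonds form, N8-C5 and N7-C6, while C5-C6 and N8-N1 each drop to a single bond. The product is a five-membered ring of N8, N1, N7, C6 and C5.

The forecaster reasoned that the azide's filled orbital at N7 should pair with the alkene's empty orbital at C6, but it probably had the roles reversed, since the terminal nitrogen is an azide's electrophilic end. It thought this pairing would suit the bonds as drawn. The forecaster expected only weak help from the alkene because one saturated carbon would insulate the cyano group from the double bond. The main cost should lie at C5, because N8 would have to bond to a carbon already bearing two groups. The forecaster expected a barrier a bit above that of an unsubstituted terminal alkene. It also reasoned that two new single bonds and a stable ring should make the step clearly exothermic, and it thought the new quaternary carbon would cost a little of that.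

What follows is electronic energy at ωB97M-V/def2-TZVP on geometries from B3LYP-D3(BJ)/def2-SVP in the gas phase, with each barrier counted from the separated molecules, wherever nothing else is named. The calculation gives an 18.8 kcal/mol barrier at ωB97M-V/def2-TZVP//B3LYP-D3(BJ)/def2-SVP in the gas phase, in electronic energy, above the separated molecules. As for the height of the saddle point, the blind forecast of 19.0 kcal/mol for the barrier in electronic energy above the separated molecules at ωB97M-V/def2-TZVP//B3LYP-D3(BJ)/def2-SVP in the gas phase came out 0.2 kcal/mol too high, which counts as a hit.

Now for the other kinds of energy. Next comes a 19.7 kcal/mol barrier at ωB97M-V/def2-TZVP//B3LYP-D3(BJ)/def2-SVP in the gas phase, in electronic energy with zero-point energy, above the separated molecules. Enthalpy brings a 19.2 kcal/mol barrier at ωB97M-V/def2-TZVP//B3LYP-D3(BJ)/def2-SVP in the gas phase, in enthalpy, above the separated molecules. Free energy brings a 33.0 kcal/mol barrier at ωB97M-V/def2-TZVP//B3LYP-D3(BJ)/def2-SVP in the gas phase, in free energy (harmonic, 1 atm), above the separated molecules. Treating the low modes after Grimme gives a 34.0 kcal/mol barrier at ωB97M-V/def2-TZVP//B3LYP-D3(BJ)/def2-SVP in the gas phase, in free energy (low modes after Grimme, 1 atm), above the separated molecules.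

The standard state fixes the conditions to which a free energy refers: for dissolved species that is unit molarity, for gases a fixed pressure. The molar standard state gives a 31.1 kcal/mol barrier at ωB97M-V/def2-TZVP//B3LYP-D3(BJ)/def2-SVP in the gas phase, in free energy (harmonic, 1 M), above the separated molecules. With the low modes after Grimme as well, the value is a 32.1 kcal/mol barrier at ωB97M-V/def2-TZVP//B3LYP-D3(BJ)/def2-SVP in the gas phase, in free energy (low modes after Grimme, 1 M), above the separated molecules.

Then the same structures go through other methods. The barrier in electronic energy above the separated molecules in the gas phase, always with the saddle point and the minima on both sides as optimised at B3LYP-D3(BJ)/def2-SVP, comes to 12.2 kcal/mol at B3LYP-D3(BJ)/def2-SVP, 10.1 kcal/mol at B3LYP-D3(BJ)/6-31G(d), 21.5 kcal/mol at M06-2X/def2-TZVP and 18.8 kcal/mol at ωB97M-V/def2-TZVP. From B3LYP-D3(BJ)/def2-SVP to B3LYP-D3(BJ)/6-31G(d)//B3LYP-D3(BJ)/def2-SVP the barrier, counted from the separated molecules, falls by 2.1 kcal/mol; both barriers are in electronic energy in the gas phase. In the other direction, from B3LYP-D3(BJ)/def2-SVP to M06-2X/def2-TZVP//B3LYP-D3(BJ)/def2-SVP the barrier, counted from the separated molecules, rises by 9.3 kcal/mol; both barriers are in electronic energy in the gas phase.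

That leaves where the step leads. The step shows a reaction energy of -15.6 kcal/mol at B3LYP-D3(BJ)/def2-SVP in the gas phase, in electronic energy, between the minima at the two ends of the path. It has a reaction energy of -20.4 kcal/mol at ωB97M-V/def2-TZVP//B3LYP-D3(BJ)/def2-SVP in the gas phase, in electronic energy, between the minima at the two ends of the path. It also has a reaction energy of -29.0 kcal/mol at ωB97M-V/def2-TZVP//B3LYP-D3(BJ)/def2-SVP in the gas phase, in electronic energy, between the separate, relaxed molecules of the two sides. The blind forecast of -30.0 kcal/mol for the reaction energy in electronic energy between the separate, relaxed molecules of the two sides at ωB97M-V/def2-TZVP//B3LYP-D3(BJ)/def2-SVP in the gas phase came out 1.0 kcal/mol too low, which counts as a hit.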